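`CC(C)[N+:6]([BH-:4](C)C)=[CH2:7]>>CC(C)[N:6]([B:4](C)C)[CH3:7]`

`CC(=O)OC[N+:6]([BH-:4](C)C)=[CH2:7]>>CC(=O)OC[N:6]([B:4](C)C)[CH3:7]`

One class holds both reactions shown: taken from left to right as drawn, either one is a hydride shift from boron to carbon in the Lewis adduct of a borane and an imine.

One group on N6 is the single change between the two structures: the isopropyl member carries an isopropyl group on that nitrogen, and the acetoxymethyl member carries an acetoxymethyl group, a methylene joined to the oxygen of an acetate. On the left-hand side of each reaction stands the adduct. There N6 bears the formal positive charge and is double-bonded to the methylene carbon C7, while B4 bears the formal negative charge and holds H4 and two methyl groups. On the right-hand side stands a neutral molecule: C7 is now a methyl carbon on N6, and B4 has three substituents, namely N6 and the two methyl groups. The drawn changes are the same in both reactions. The H4-C7 bond is new on the right-hand side. The B4-H4 bond is gone. C7-N6 drops to a single bond. N6 is itself an atom whose bonds change, and the varied group stands directly on it on both sides of each reaction. The carbon by which that group is attached lies one bond from N6 and two bonds from each of B4 and C7.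

The level B3LYP-D3(BJ)/def2-SVP and electronic energy are common to the four reaction energies; in the solvent model no structure is relaxed again: reactants and products stand as optimised in the gas phase; a difference of 1.0 kcal/mol or less is too close to call; above that, the lower reaction energy is the more negative or less positive one; both reaction energies are defined alike: the difference between the reactant and the product, each at its lowest located minimum, with the left-hand side subtracted.

The isopropyl member has a reaction energy of -33.7 kcal/mol in the gas phase, the acetoxymethyl member one of -39.8 kcal/mol: a difference of 6.1 kcal/mol, and the acetoxymethyl member lies lower.

In a conductor-like polarizable continuum model of toluene, -30.9 kcal/mol is computed as the reaction energy of the isopropyl member, -37.0 kcal/mol as that of the acetoxymethyl member: a difference of 6.1 kcal/mol, and the acetoxymethyl member lies lower.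

The acetoxymethyl member's reaction energy less the isopropyl member's equals the energy of an exchange on paper, in which the acetoxymethyl member's reaction runs forwards and the isopropyl member's backwards.

The step from the gas phase to the conductor-like model of toluene changes the reaction energy of the isopropyl member by +2.8 kcal/mol and that of the acetoxymethyl member by +2.8 kcal/mol; the difference is -6.1 kcal/mol both times: unchanged to the tenth.

In this class, where 115 pairs of 80 reactions are counted, by size, reaction energies shift by 3.0 kcal/mol in the median and differences change by 0.4 kcal/mol; eight in ten differences change by no more than 0.6 kcal/mol; a lower member is named in the gas phase in 79 pairs; in the conductor-like model of toluene that member stays lower in 72, gives way in none, and the call is too close in 7; this pair is part of that count.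

If a further pair from the class is to be judged, the difference in the gas phase serves as the estimate in the conductor-like model of toluene, to within 0.6 kcal/mol eight times out of ten; the ranking is kept in 72 of 79 ranked pairs; the 0.4 kcal/mol of a difference compares with 3.0 kcal/mol for a reaction energy on its own: at least double; what is measured is the change of medium, not the error of the continuum model.

In this pair the difference is the same to the tenth at both settings, within the rule's 0.6 kcal/mol; and the acetoxymethyl member keeps the lower reaction energy from the gas phase to the conductor-like model of toluene.

How often such an estimate holds was counted on some computed cases of the class; for further cases it may hold less often.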